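`CC[C@:4]1(C=O)[CH2:8][C:9](=O)[O:1]1>>CC[C:4](C=O)=[O:1].O=[C:9]=[CH2:8]`

`CC[C@@:4]1(c2cc(F)cc(F)c2)[CH2:8][C:9](=O)[O:1]1>>CC[C:4](c1cc(F)cc(F)c1)=[O:1].O=[C:9]=[CH2:8]`

One class holds both reactions shown: taken from left to right as drawn, either one is a [2+2] cycloreversion of a beta-lactone to a ketene and a carbonyl compound.

The single change between the two reactions is the group on C4: a formyl group in the formyl member, a 3,5-difluorophenyl ring in the 3,5-difluorophenyl member. The left-hand side of each reaction holds one molecule, a beta-lactone whose four-membered ring consists of C4, C8, C9 and O1. In that ring C9 is the carbonyl carbon, C8 is a methylene carbon, and C4 bears an ethyl group beside the changed group. The right-hand side holds two molecules. One is the ketene, identical in both members, in which C8 and C9 form the carbon chain. The other is the carbonyl compound, with O1 now the carbonyl oxygen on C4: a ketone bearing a formyl group on its carbonyl carbon in the formyl member, and a ketone bearing the difluorinated ring in the 3,5-difluorophenyl member. For both reactions, C8-C4 and O1-C9 break, and the ring is gone. C8-C9 rises to a double bond, and C4-O1 rises to a double bond. The changed group sits directly on C4, an atom whose bonds change, on each side of each reaction: on a ring carbon of the lactone on the left, and on the carbonyl carbon of the ketone on the right. The ketene carries no part of it.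

Reactants and products keep their gas-phase structures, and the solvent model is applied to these in a single-point calculation; a reaction energy is, for both members, the difference between the separate, relaxed molecules of the two sides, left-hand side subtracted from right-hand side; neither the kind of energy nor the level changes: each number is an electronic reaction energy at B3LYP-D3(BJ)/def2-SVP; reaction energies are ranked with their signs, the more negative being the lower, and not ranked at 1.0 kcal/mol or less apart.

The formyl member's reaction energy in the gas phase amounts to 29.6 kcal/mol, the 3,5-difluorophenyl member's to 26.3 kcal/mol; the two differ by 3.3 kcal/mol, with the 3,5-difluorophenyl member the lower.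

The formyl member has a reaction energy of 30.1 kcal/mol in a conductor-like polarizable continuum model of toluene, the 3,5-difluorophenyl member one of 26.4 kcal/mol; the difference comes to 3.7 kcal/mol, and the lower value belongs to the 3,5-difluorophenyl member.

On paper, the 3,5-difluorophenyl member's reaction forwards and the formyl member's backwards add up to an exchange, whose energy is the 3,5-difluorophenyl member's reaction energy less the formyl member's.

Between the gas phase and the conductor-like model of toluene the shifts in reaction energy are +0.5 kcal/mol for the formyl member, +0.1 kcal/mol for the 3,5-difluorophenyl member; with its sign, the difference is -3.3 kcal/mol before and -3.7 kcal/mol after the change, 0.4 kcal/mol apart.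

For this class the count runs over 170 pairs, which draw on 138 reactions: a reaction energy shifts by 0.2 kcal/mol in the median, a difference by 0.2 kcal/mol (sizes only); eight in ten differences change by 0.5 kcal/mol at most; for the 136 pairs that can be ranked in the gas phase, the ranking in the conductor-like model of toluene is the same in 135, reversed in none and too close to call in 1; that count includes this pair.

For a pair of the class that was not counted, take the difference in the conductor-like model of toluene to be its value in the gas phase: within 0.5 kcal/mol of that value eight times out of ten; in 135 of the 136 ranked pairs the lower member stays the same; for a single reaction energy the median shift, 0.2 kcal/mol, is not above the 0.2 kcal/mol by which a difference changes; the 0.5 kcal/mol reflects how the differences scatter, not how accurate the continuum model is.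

This pair: a change of 0.4 kcal/mol in the difference, within the 0.5 kcal/mol that covers eight pairs in ten; and the 3,5-difluorophenyl member keeps the lower reaction energy from the gas phase to the conductor-like model of toluene.

How often such an estimate holds was counted on some computed cases of the class; for further cases it may hold less often.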